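The forecaster could see the structures, the bonds that change, the level and the medium; it could see no number from the calculation. Its whole picture had to come from the drawing of the step: `FC(F)(F)O/[CH:7]=[CH:6]/[CH:2]=[CH:5]/CCCC[CH:8]=[CH2:9]>>FC(F)(F)O[C@H:7]1[CH2:9][C@H:8]2CCCC[C@H:5]2[CH:2]=[CH:6]1`

As drawn, from left to right, this step is an intramolecular Diels-Alder reaction.

What does the drawing itself say? The diene is the chain C7, C6, C2, C5, with one double bond between C7 and C6 and another between C2 and C5. A trifluoromethoxy group sits on C7. The alkene is the terminal pair C8 and C9, and four methylene carbons link C8 to C5. Two bonds form, C5-C8 and C7-C9. C5-C2 drops to a single bond, C6-C7 drops to a single bond, C8-C9 drops to a single bond, and C2-C6 rises to a double bond. The product as drawn holds two six-membered rings.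

How high should the barrier be? The forecaster reasoned that the alkene carried no activating group. It expected the tether to hold the alkene near the diene and also to force its approach into a geometry set by the chain. The forecaster judged that this would cost something against an untethered approach. So the barrier should stand above that of an untethered pair.

Which forming bond should be the shorter one? The forecaster expected C5-C8 to lag behind C7-C9 because both carbons of that pair would carry ring-junction substituents. That would make C7-C9 the shorter forming bond and C5-C8 the longer.

And the look of the transition state? Both partial bonds should stay stretched at that point. The forecaster concluded that the transition state would be central.

Now the calculation. Is there a single saddle point for both new bonds? The optimised structure has a single imaginary frequency of 494i cm-1, and the path runs in one stage. Its ring fusion is cis.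

How long are the forming bonds there? The calculation finds a C5-C8 distance of 2.27 Å at the transition state. The forecast of 2.38 Å for C5-C8 was 0.11 Å too long, which counts as a hit. Across the other gap stands a C7-C9 distance of 2.26 Å. The forecast of 2.15 Å for C7-C9 was 0.11 Å too short, which counts as a hit. For scale, the computed product has a C5-C8 distance of 1.55 Å at the product end of the path and a C7-C9 distance of 1.55 Å.

How far have the bonds changed at the transition state? By bond order is meant the Wiberg bond order in the IAO basis, by charge the IAO charge. The two forming bonds have a C5-C8 bond order of 0.33 at the transition state and a C7-C9 bond order of 0.34. Among the bonds of the old diene, the computed structure shows a C2-C6 bond order of 1.36, a C5-C2 bond order of 1.50 and a C6-C7 bond order of 1.47. The alkene bond stands at a C8-C9 bond order of 1.55.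

What do the charges on the reacting ends do? At one diene end the calculation places -0.12 e on C5 at the reactant end of the path and -0.11 e on C5 at the transition state. The other diene end has 0.04 e on C7 at the reactant end of the path and 0.06 e on C7 at the transition state. On the alkene, the inner carbon has -0.12 e on C8 at the reactant end of the path and -0.12 e on C8 at the transition state. Its terminal partner has -0.30 e on C9 at the reactant end of the path and -0.29 e on C9 at the transition state.

Does either forming bond run ahead of the other? At the transition state, C7-C9 and C5-C8 are about equally far along, and along the path C7-C9 and C5-C8 change together. In the motion across the saddle point, C5-C8 makes up 48% of the stretching of the two forming bonds in the imaginary mode, and C7-C9 makes up 52% of the stretching of the two forming bonds in the imaginary mode.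

Where on the path does the transition state stand? On average the two forming bonds stand at 34% of their change in bond order at the transition state. The blind forecast that the transition state would be central does not hold: the saddle point is early.

What remains is the energy of the step. Energies are given in electronic energy at B3LYP-D3(BJ)/def2-SVP in the gas phase, unless something else is named, and a barrier is counted from the minimum at the reactant end of the path. Across the step, the calculation yields a reaction energy of -44.1 kcal/mol in electronic energy between the minima at the two ends of the path at B3LYP-D3(BJ)/def2-SVP in the gas phase. For the climb itself it arrives at a barrier in electronic energy above the minimum at the reactant end of the path at B3LYP-D3(BJ)/def2-SVP in the gas phase that comes to 14.0 kcal/mol. The blind forecast of 25.0 kcal/mol for the barrier in electronic energy above the minimum at the reactant end of the path at B3LYP-D3(BJ)/def2-SVP in the gas phase was 11.0 kcal/mol too high.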